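What the forecaster could see was the drawing: the two structures, the bonds that change, the level, the medium and the question asked. What it could not see was any number of the calculation, so every length and every energy had to be reasoned from the structures alone.

The step as drawn is `C[C:2]1(C)[CH:3]=[CH:4][CH:5]=[C:1](c2cc(F)cc(F)c2)[S:7]1>>C[C:2](C)=[CH:3]/[CH:4]=[CH:5]\[C:1](c1cc(F)cc(F)c1)=[S:7]`. As drawn, from left to right, this step is a six-electron ring opening of a 2H-thiopyran, in which the bond from sulfur to the saturated ring carbon breaks, to an open-chain thiocarbonyl compound with a cis middle double bond.

What can be read off without any calculation? The ring holds six atoms: S7, C2, C3, C4, C5 and C1. C2 is the saturated ring carbon and bears two methyl groups. C1 is joined to S7 and bears the difluorinated aryl ring. The reactant has its double bonds at C3-C4 and C5-C1. S7-C2 breaks. S7-C1 rises to a double bond. C2-C3 rises to a double bond, and C4-C5 rises to a double bond. C3-C4 drops to a single bond, and C5-C1 drops to a single bond.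

The drawing leaves three things open: how long the breaking bond gets at the saddle point, how far the change has gone there, and how high the barrier stands. The forecaster reasoned that the product would trade a carbon-sulfur single bond for a weaker carbon-sulfur π bond. It concluded that the opening would be endothermic. The forecaster inferred a late transition state from that balance. The breaking bond should already be stretched beyond its normal length, and the open-chain geometry should be largely developed. The forecaster reasoned that a carbon-sulfur single bond would be long to begin with, and it guessed a distance for S7-C2 on that footing. It expected the endothermic balance to push the barrier upward, and it guessed a height to match.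

Now the checks, one at a time. Does one saddle point join the two sides? The transition state has a single imaginary frequency of 265i cm-1, and the path has a single stage.

How far apart do S7 and C2 stand there? The optimised structures have S7-C2 measuring 1.86 Å at the reactant end of the path and S7-C2 measuring 2.64 Å at the transition state. The forecast of 2.35 Å for S7-C2 is 0.29 Å shorter than the calculated value.

A distance alone says little about how much of the bonding has gone, and for that the electrons have to be counted: the bond orders are of Wiberg's kind, in the IAO basis and the charges are IAO charges, at B3LYP-D3(BJ)/def2-SVP. On the sulfur end of the breaking bond the calculation has 0.14 e on S7 at the reactant end of the path and -0.09 e on S7 at the transition state. On the carbon end it has 0.00 e on C2 at the reactant end of the path and 0.14 e on C2 at the transition state.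

How much of the breaking bond remains at the transition state? The optimised saddle point has S7-C2 with a bond order of 0.28, and S7-C2 has made 73% of its change in bond order. Among the other ring bonds stand S7-C1 with a bond order of 1.48, C2-C3 with a bond order of 1.45 and C4-C5 with a bond order of 1.45. Then come C3-C4 with a bond order of 1.37 and C5-C1 with a bond order of 1.34. The blind forecast that the transition state would be late holds: the saddle point is late.

The energies need their convention stated: the level is ωB97M-V/def2-TZVP//B3LYP-D3(BJ)/def2-SVP in the gas phase and the energies are given in electronic energy, unless something else is named; a barrier is counted from the reactant at its lowest located minimum. What separates the two ends of the step? The two sides stand apart by a reaction energy of 20.6 kcal/mol in electronic energy between the separate, relaxed molecules of the two sides at ωB97M-V/def2-TZVP//B3LYP-D3(BJ)/def2-SVP in the gas phase.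

Does a surrounding medium matter to the barrier? For the polar case, going from the gas phase to a conductor-like polarizable continuum model of acetonitrile at B3LYP-D3(BJ)/def2-SVP, in electronic energy, moves the barrier, counted from the reactant at its lowest located minimum, by 0.6 kcal/mol, which counts as about the same. For the apolar case, going from the gas phase to a conductor-like polarizable continuum model of toluene at B3LYP-D3(BJ)/def2-SVP, in electronic energy, moves the barrier, counted from the reactant at its lowest located minimum, by 0.3 kcal/mol, which counts as about the same.

How high, then, is the barrier, and how much hangs on the functional? The barrier in electronic energy above the reactant at its lowest located minimum in the gas phase, always with the saddle point and the minima on both sides as optimised at B3LYP-D3(BJ)/def2-SVP, comes to 25.3 kcal/mol at B3LYP-D3(BJ)/def2-SVP, 24.3 kcal/mol at B3LYP/6-31G(d), 29.3 kcal/mol at PBE0-D3(BJ)/def2-SVP, 31.6 kcal/mol at ωB97X-D/def2-TZVP and 32.9 kcal/mol at ωB97M-V/def2-TZVP. The blind forecast of 27.0 kcal/mol for the barrier in electronic energy above the reactant at its lowest located minimum at ωB97M-V/def2-TZVP//B3LYP-D3(BJ)/def2-SVP in the gas phase lies 5.9 kcal/mol under the calculated value.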